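The question: how high is the barrier of the step `N#Cc1cccc([N:3]=[N+:9]=[N-:5])c1.CC(=O)[C:1]#[CH:6]>>CC(=O)[c:1]1[n:5][n:9][n:3](-c2cccc(C#N)c2)[cH:6]1` at each of six levels of theory, and how far does each value lie from the value at the level of the geometry? The ring of atoms in which the bonds change has five members at the saddle point: N3, N9, N5, C1 and C6. N3, N9 and N5 make up the azide chain, with N3 bonded to the aryl ring that carries the cyano group. C1 and C6 are the alkyne carbons, C1 bearing the acetyl group and C6 a hydrogen. Two new bonds close the ring: N3-C6 and N5-C1. On the right of the drawing, N3-N9, N9-N5 and C6-C1 lie in the five-membered ring of the product. As drawn, from left to right, this step is a 1,3-dipolar cycloaddition of an azide to an alkyne. What does it cost to reach this saddle point, and how far does that figure differ from level to level?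

The saddle point and the minima on both sides were optimised at B3LYP-D3(BJ)/def2-SVP, and every other level below is a single point on those structures. Here the level is B3LYP-D3(BJ)/def2-SVP in the gas phase, energies are told in electronic energy and a barrier is measured from the separated molecules, save where something else is named. The calculation gives a barrier of 12.0 kcal/mol at B3LYP-D3(BJ)/def2-SVP in the gas phase, in electronic energy, above the separated molecules. For the two sides it comes to a reaction energy of -76.6 kcal/mol at B3LYP-D3(BJ)/def2-SVP in the gas phase, in electronic energy, between the separate, relaxed molecules of the two sides.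

Take the basis set first. The next single point yields a barrier of 15.1 kcal/mol at B3LYP-D3(BJ)/def2-TZVP//B3LYP-D3(BJ)/def2-SVP in the gas phase, in electronic energy, above the separated molecules. Between the two sides it places a reaction energy of -68.8 kcal/mol at B3LYP-D3(BJ)/def2-TZVP//B3LYP-D3(BJ)/def2-SVP in the gas phase, in electronic energy, between the separate, relaxed molecules of the two sides. From B3LYP-D3(BJ)/def2-SVP to B3LYP-D3(BJ)/def2-TZVP//B3LYP-D3(BJ)/def2-SVP the barrier, counted from the separated molecules, rises by 3.1 kcal/mol; both barriers are in electronic energy in the gas phase.

Another functional enters next, and its single point carries a barrier of 11.7 kcal/mol at PBE0-D3(BJ)/def2-SVP//B3LYP-D3(BJ)/def2-SVP in the gas phase, in electronic energy, above the separated molecules. For the two sides it comes to a reaction energy of -85.8 kcal/mol at PBE0-D3(BJ)/def2-SVP//B3LYP-D3(BJ)/def2-SVP in the gas phase, in electronic energy, between the separate, relaxed molecules of the two sides. From B3LYP-D3(BJ)/def2-SVP to PBE0-D3(BJ)/def2-SVP//B3LYP-D3(BJ)/def2-SVP the barrier, counted from the separated molecules, moves by 0.3 kcal/mol: the two values count as about the same; both barriers are in electronic energy in the gas phase.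

The same functional with the other basis set gives a barrier of 14.2 kcal/mol at PBE0-D3(BJ)/def2-TZVP//B3LYP-D3(BJ)/def2-SVP in the gas phase, in electronic energy, above the separated molecules. Its answer for the two sides is a reaction energy of -79.7 kcal/mol at PBE0-D3(BJ)/def2-TZVP//B3LYP-D3(BJ)/def2-SVP in the gas phase, in electronic energy, between the separate, relaxed molecules of the two sides. From B3LYP-D3(BJ)/def2-SVP to PBE0-D3(BJ)/def2-TZVP//B3LYP-D3(BJ)/def2-SVP the barrier, counted from the separated molecules, rises by 2.2 kcal/mol; both barriers are in electronic energy in the gas phase.

Two further single points remain, and the first yields a barrier of 20.0 kcal/mol at M06-2X/def2-TZVP//B3LYP-D3(BJ)/def2-SVP in the gas phase, in electronic energy, above the separated molecules. Between the two sides it places a reaction energy of -73.8 kcal/mol at M06-2X/def2-TZVP//B3LYP-D3(BJ)/def2-SVP in the gas phase, in electronic energy, between the separate, relaxed molecules of the two sides. From B3LYP-D3(BJ)/def2-SVP to M06-2X/def2-TZVP//B3LYP-D3(BJ)/def2-SVP the barrier, counted from the separated molecules, rises by 8.0 kcal/mol; both barriers are in electronic energy in the gas phase.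

The last single point carries a barrier of 17.4 kcal/mol at ωB97M-V/def2-TZVP//B3LYP-D3(BJ)/def2-SVP in the gas phase, in electronic energy, above the separated molecules. For the two sides it comes to a reaction energy of -76.9 kcal/mol at ωB97M-V/def2-TZVP//B3LYP-D3(BJ)/def2-SVP in the gas phase, in electronic energy, between the separate, relaxed molecules of the two sides. From B3LYP-D3(BJ)/def2-SVP to ωB97M-V/def2-TZVP//B3LYP-D3(BJ)/def2-SVP the barrier, counted from the separated molecules, rises by 5.4 kcal/mol; both barriers are in electronic energy in the gas phase.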